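The labels of `CC[CH:7]=[C:8]=O.CC(F)=[C:9]=[O:3]>>CC[C@H:7]1[C:8](=O)[O:3]/[C:9]1=C(\C)F` name the bonds at stake: C7-C9 and C8-O3 are the new bonds, and C7-C8 and C9-O3 each drops to a single bond. As drawn, from left to right, this step is a [2+2] cycloaddition of two ketenes to a 4-alkylidene beta-lactone (the diketene type). One molecule, `CC[CH:7]=[C:8]=O`, is a ketene with an ethyl group and a hydrogen atom on its terminal carbon C7. C8 is its central carbon, double-bonded to C7 and to an oxygen atom that carries no label. The partner, `CC(F)=[C:9]=[O:3]`, is also a ketene. C9 is its central carbon, double-bonded to O3 and to an unlabelled terminal carbon that bears a methyl group and a fluorine atom. C8 and C9 carry no substituent beyond their two double bonds. Each reactant offers two adjacent double bonds, and the reaction engages one of them in each: C7-C8 in the ethyl ketene, C9-O3 in the fluorinated ketene. The double bond from C8 to its unlabelled oxygen and the double bond from C9 to its unlabelled carbon stand on both sides of the arrow. The product, `CC[C@H:7]1[C:8](=O)[O:3]/[C:9]1=C(\C)F`, contains a new four-membered ring made of C7, C8, O3 and C9. C7 now bears the ethyl group and the hydrogen atom between two ring carbons, C8 is a ring carbonyl carbon, and O3 is the ring oxygen. C9 holds the exocyclic double bond to the carbon with the methyl group and the fluorine atom. The drawn product specifies a configuration at C7 and a geometry at that exocyclic double bond. Barriers from the separated molecules, in electronic energy, in the gas phase, on geometries optimised at B3LYP-D3(BJ)/def2-SVP. 10.9 kcal/mol at B3LYP/def2-SVP, 5.3 kcal/mol at B3LYP-D3(BJ)/def2-SVP: this step's barrier moves by -5.6 kcal/mol between the two. The 266 steps of its class computed alike show -6.1 kcal/mol in the median for that change, eight of ten between -7.6 kcal/mol and -4.8 kcal/mol: this step lies inside that span. A next step of this class computed alike: its barrier at B3LYP/def2-SVP plus the class's median, give or take 1.5 kcal/mol, is what to expect at B3LYP-D3(BJ)/def2-SVP: it held in eight of ten or more of these steps. On this step itself 10.9 kcal/mol with the median added gives 4.8 kcal/mol, 0.5 kcal/mol from the 5.3 kcal/mol at B3LYP-D3(BJ)/def2-SVP: within that allowance.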